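The cyclopropyl member: `C1CC1[N+:2](=[CH2:6])[O-:4].N#C/[CH:1]=[CH:5]\C#N>>N#C[C@@H:1]1[CH2:6][N:2](C2CC2)[O:4][C@@H:5]1C#N`

The allyl member: `C=CC[N+:2](=[CH2:6])[O-:4].N#C/[CH:1]=[CH:5]\C#N>>C=CC[N:2]1[CH2:6][C@@H:1](C#N)[C@@H:5](C#N)[O:4]1`

The pair shown is made of two reactions of a single class: each time, from left to right as drawn, a 1,3-dipolar cycloaddition of a nitrone to an alkene.

One group separates the two reactions: the substituent on N2 is a cyclopropyl group in the cyclopropyl member and an allyl group in the allyl member. The left-hand side of each reaction holds two molecules. One is the nitrone, in which N2 carries a formal positive charge, has a double bond to the methylene carbon C6 and is bonded to O4, which carries a formal negative charge. The other is the alkene, whose atoms C1 and C5, joined by a double bond, each bear a cyano group. The right-hand side holds one uncharged molecule with a ring of five atoms: N2, C6, C1, C5 and O4. In both members, C6-C1 forms and O4-C5 forms. C6-N2 drops to a single bond, and C1-C5 drops to a single bond. The changed group stands directly on N2, an atom whose bonds change, on both sides of each reaction. In the cyclopropyl member it is attached through a carbon of its three-membered ring; in the allyl member it is attached through its methylene end.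

The structures of reactants and products were optimised once, at B3LYP-D3(BJ)/def2-SVP, and their harmonic frequencies come from that level too; a difference of 1.0 kcal/mol or less is too close to call; above that, the lower reaction energy is the more negative or less positive one; a reaction energy is, for both members, the difference between the separate, relaxed molecules of the two sides, left-hand side subtracted from right-hand side; only the kind of energy changes; level and medium stay B3LYP-D3(BJ)/def2-SVP and the gas phase; the conditions behind a free energy are an ideal gas at 1 atm for each molecule, and 298.15 K; a product that is one molecule has less free motion than the two reactants had, and only the free energy counts that loss of entropy.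

In electronic energy, -25.1 kcal/mol is computed as the reaction energy of the cyclopropyl member, -26.6 kcal/mol as that of the allyl member; the two differ by 1.5 kcal/mol, with the allyl member the lower.

In free energy the reaction energy of the cyclopropyl member is -8.5 kcal/mol and that of the allyl member -9.2 kcal/mol, 0.7 kcal/mol from each other: no lower member is named.

The difference, the allyl member's reaction energy less the cyclopropyl member's, is itself a reaction energy: that of a formal exchange, the allyl member's reaction run forwards and the cyclopropyl member's run backwards.

Between electronic energy and free energy the shifts in reaction energy are +16.6 kcal/mol for the cyclopropyl member, +17.4 kcal/mol for the allyl member; the difference reads -1.5 kcal/mol in electronic energy and -0.7 kcal/mol in free energy and so changes by 0.8 kcal/mol.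

The count for this class covers 542 pairs built from 654 reactions: one reaction energy shifts by 17.4 kcal/mol and a pair's difference by 0.5 kcal/mol (median sizes); in eight pairs out of ten the difference changes by 1.0 kcal/mol at most; a lower member is named in electronic energy in 389 pairs; in free energy that member stays lower in 361, gives way in none, and the call is too close in 28; this pair was itself counted for the class.

Looking ahead to the next pair of this class, take the difference in free energy to be its value in electronic energy: within 1.0 kcal/mol of that value eight times out of ten; the ranking is kept in 361 of 389 ranked pairs; for a single reaction energy the median shift is 17.4 kcal/mol: at least twice a difference's 0.5 kcal/mol; the accuracy of the harmonic treatment is not what these counts test.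

The rule, applied to this pair, misses by 0.8 kcal/mol, within the 1.0 kcal/mol allowed; the ranking that can be given in electronic energy, with the allyl member lower, is too close to call in free energy.

How often such an estimate holds was counted on some computed cases of the class; for further cases it may hold less often.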